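On seeing `N#CC[N:9]=[N+:6]=[N-:7].C[C:4]#[C:1]c1ccccc1F>>C[c:4]1[n:9](CC#N)[n:6][n:7][c:1]1-c1ccccc1F`, the forecaster reasoned that the barrier would come from two things: the bending of both molecules out of linearity and the mismatch of their frontier orbitals.

As drawn, from left to right, this step is a 1,3-dipolar cycloaddition of an azide to an alkyne.

Partner A is `N#CC[N:9]=[N+:6]=[N-:7]`, which bears N6, N7 and N9, and partner B is `C[C:4]#[C:1]c1ccccc1F`, which bears C1 and C4. On partner A a cyanomethyl group stands on N9. On partner B the triple bond carries a methyl group at C4 and a fluorophenyl ring at C1. N9-C4 and N7-C1 are the bonds that form, so the methyl-bearing carbon meets the substituted nitrogen and the aryl-bearing carbon meets the terminal one.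

The forecaster reasoned that the cyanomethyl group should make the azide somewhat more electrophilic than a simple alkyl azide. The fluorophenyl ring was expected to ease a partial charge at C1 by conjugation. These two effects were expected to be mild and to cancel in part. The forecaster concluded with one figure for the barrier in enthalpy.

The contacts came next. The terminal nitrogen was mistakenly thought to be the more nucleophilic end, which in an azide is the substituted nitrogen. The aryl-bearing carbon was thought to be the more polarizable end of the alkyne. N7-C1 should therefore be somewhat more advanced. N9-C4 should stay the longer contact since it would bring the cyanomethyl group close to the methyl group. Both contacts should stay well above the ring bonds of the product. A strongly exothermic step should reach its transition state early.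

Now to the calculation, and to the methyl-bearing carbon C4: the optimised structure has N9-C4 at 2.18 Å at the transition state. The forecast of 2.28 Å for N9-C4 turned out 0.10 Å too long, which counts as a hit.

Across from it, the aryl-bearing carbon C1 meets the terminal N7, and here we read N7-C1 at 2.22 Å. The forecast of 2.18 Å for N7-C1 turned out 0.04 Å too short, which counts as a hit. N7-C1 at the transition state, 2.22 Å, is longer than N9-C4, 2.18 Å. For scale, the closed ring has N9-C4 at 1.37 Å at the product end of the path and N7-C1 at 1.37 Å.

How far have these bonds come? By bond order is meant the Wiberg bond order in the IAO basis, by charge the IAO charge, at B3LYP-D3(BJ)/def2-SVP. The new contacts carry N9-C4 with a bond order of 0.28 at the transition state and N7-C1 with a bond order of 0.28. In the old frameworks of the two partners we read N6-N7 with a bond order of 2.16 and C4-C1 with a bond order of 2.42. The two forming bonds have made 22% of their change in bond order on average. The blind forecast that the transition state would be early holds: this is an early transition state. Along the path N9-C4 and N7-C1 change together.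

And the charge between the partners? Partner B has given up 0.03 e of charge at the transition state, and partner A has taken up 0.03 e of charge at the transition state. Where do the frontier orbitals of the pair stand? The gap from the HOMO of partner A to the LUMO of partner B at B3LYP-D3(BJ)/def2-SVP, 6.8 eV, is larger than the gap from the HOMO of partner B to the LUMO of partner A at B3LYP-D3(BJ)/def2-SVP, 4.7 eV.

Now the energies, and one convention for them: unless something else is named, an energy here is an enthalpy at ωB97M-V/def2-TZVP on geometries from B3LYP-D3(BJ)/def2-SVP in the gas phase and a barrier is counted from the separated molecules. What does it cost to bring the partners into this shape? The electronic distortion energy of partner A at B3LYP-D3(BJ)/def2-SVP in the gas phase, 19.1 kcal/mol, is larger than that of partner B, 10.4 kcal/mol. Once distorted, the two partners meet with an electronic interaction energy of -14.2 kcal/mol between the two distorted partners at the transition state at B3LYP-D3(BJ)/def2-SVP in the gas phase.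

That leaves the height of the climb: the barrier in enthalpy above the separated molecules in the gas phase, always with the saddle point and the minima on both sides as optimised at B3LYP-D3(BJ)/def2-SVP, comes to 15.5 kcal/mol at B3LYP-D3(BJ)/def2-SVP, 14.2 kcal/mol at B3LYP-D3(BJ)/6-31G(d), 20.7 kcal/mol at ωB97X-D/6-311+G(d,p), 19.5 kcal/mol at ωB97X-D/def2-SVP and 20.7 kcal/mol at ωB97M-V/def2-TZVP. The blind forecast of 27.0 kcal/mol for the barrier in enthalpy above the separated molecules at ωB97M-V/def2-TZVP//B3LYP-D3(BJ)/def2-SVP in the gas phase turned out 6.3 kcal/mol too high.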